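The question is what this step does to its bonds, where it stands in its class, and what margin to keep on a further step of that class. In the boron enolate `C/[CH:6]=[C:9](\C#N)[O:4][B:3](C)C`, C6 bears a methyl group and a hydrogen, while C9 bears the cyano group and O4, and O4 is bonded to B3, which carries two methyl groups. In the aldehyde `C[CH:8]=[O:2]`, C8 bears a methyl group and a hydrogen and is double-bonded to O2. The product side is the single molecule `C[C@@H:6]([C:9](C#N)=[O:4])[C@@H:8](C)[O:2][B:3](C)C`. As drawn, from left to right, this step is an aldol addition of a boron enolate to an aldehyde over a ring of six in which boron passes from the enolate's oxygen to the aldehyde's. Two bonds are new on the product side: C6-C8 forms between the two methyl-bearing carbons, and B3-O2 forms between boron and the former aldehyde oxygen. One bond is gone: O4-B3 breaks. C9-O4 rises to a double bond, while C6-C9 and O2-C8 each drop to a single bond. In the product, C9 is a carbonyl carbon bearing the cyano group. C6 and C8 are neighbouring stereocentres, each with a methyl group and a hydrogen, and both are drawn with a defined configuration. The geometries come from B3LYP-D3(BJ)/def2-SVP and stay the same at both levels; by reaction energy is meant the difference between the separate, relaxed molecules of the two sides; the comparison is of electronic energies in the gas phase. The reaction energy of this step is -15.9 kcal/mol at B3LYP/def2-SVP, -22.9 kcal/mol at B3LYP-D3(BJ)/def2-SVP; the shift is -7.0 kcal/mol. Within the class, over 54 counted steps, the shift has its median at -5.6 kcal/mol; -7.0 kcal/mol to -2.9 kcal/mol holds eight of ten; this step is among those counted and lies at the lower end of that span. On a further step of the class, its reaction energy at B3LYP/def2-SVP less 5.6 kcal/mol stands for the one at B3LYP-D3(BJ)/def2-SVP, with a margin of 2.7 kcal/mol (how far the span above reaches from its median); such a margin covers the move from one level to the other and says nothing of the error left at the second. Applied to this step, the rule turns -15.9 kcal/mol into -21.5 kcal/mol (less 5.6 kcal/mol), where B3LYP-D3(BJ)/def2-SVP gives -22.9 kcal/mol, a gap of 1.4 kcal/mol, inside the margin.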